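Notes on this step, structures first: `C/[N:4]=[N+:5](\C)[N-:1]C1CCC1.Cl[C:9]#[CH:2]>>C[N:4]1[N:5](C)[N:1](C2CCC2)[CH:2]=[C:9]1Cl`. On the left the chain runs N4, N5, N1. N4 carries a methyl group and is double-bonded to N5, which carries the second methyl group and the formal positive charge. N1 carries the formal negative charge and a cyclobutyl group, a four-membered carbon ring. On the alkyne, C9 bears the chlorine and C2 bears a hydrogen. Each end of the chain meets one end of the triple bond: N4-C9 forms and N1-C2 forms. The product is a five-membered ring of three nitrogens and two carbons, and all three nitrogens keep their substituents. N4-N5 drops to a single bond and C9-C2 drops to a double bond. The step drawn here, read from left to right, is a 1,3-dipolar cycloaddition of an azimine to an alkyne.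

The forecaster pictured this azimine as a high-energy dipole. From the structures one would expect the chlorine on C9 to lower the alkyne's orbital energies somewhat and to help the interaction with the dipole. One would also expect the cyclobutyl group on N1 to leave the approach open, since C2 carries only a hydrogen. The forecaster concluded that the barrier should sit where such dipoles sit with simple alkynes.

For the product, the forecaster argued that new sigma bonds should replace the alkyne pi bond and the pi system of the dipole. It reasoned that lone-pair repulsion along the N4-N5-N1 chain should cost energy in the product. It thought the ring itself would cost something too, and it expected no extra gain from closing the ring. The forecaster concluded that the step should run strongly downhill with those costs taken off.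

Now the energies. Barriers are counted from the separated molecules; unless something else is named they are given in electronic energy, in the gas phase, at ωB97M-V/def2-TZVP//B3LYP-D3(BJ)/def2-SVP. The saddle point comes out with a 15.9 kcal/mol barrier in electronic energy above the separated molecules at ωB97M-V/def2-TZVP//B3LYP-D3(BJ)/def2-SVP in the gas phase. The blind forecast of 13.0 kcal/mol for the barrier in electronic energy above the separated molecules at ωB97M-V/def2-TZVP//B3LYP-D3(BJ)/def2-SVP in the gas phase came out 2.9 kcal/mol too low.

Next, the same saddle point at other levels: the barrier in electronic energy above the separated molecules in the gas phase, always with the saddle point and the minima on both sides as optimised at B3LYP-D3(BJ)/def2-SVP, comes to 11.3 kcal/mol at B3LYP-D3(BJ)/def2-SVP, 15.4 kcal/mol at B3LYP-D3(BJ)/def2-TZVP, 10.2 kcal/mol at PBE0-D3(BJ)/def2-SVP, 18.8 kcal/mol at ωB97X-D/def2-TZVP and 15.9 kcal/mol at ωB97M-V/def2-TZVP. Going through them one by one, in electronic energy in the gas phase, the change from B3LYP-D3(BJ)/def2-SVP to B3LYP-D3(BJ)/def2-TZVP//B3LYP-D3(BJ)/def2-SVP raises the barrier, counted from the separated molecules, by 4.1 kcal/mol. Then, in electronic energy in the gas phase, the change from B3LYP-D3(BJ)/def2-SVP to PBE0-D3(BJ)/def2-SVP//B3LYP-D3(BJ)/def2-SVP lowers the barrier, counted from the separated molecules, by 1.1 kcal/mol. And finally, in electronic energy in the gas phase, the change from B3LYP-D3(BJ)/def2-SVP to ωB97X-D/def2-TZVP//B3LYP-D3(BJ)/def2-SVP raises the barrier, counted from the separated molecules, by 7.5 kcal/mol.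

The path ends on a reaction energy in electronic energy between the minima at the two ends of the path at ωB97M-V/def2-TZVP//B3LYP-D3(BJ)/def2-SVP in the gas phase that comes to -49.2 kcal/mol. The calculation also gives a reaction energy in electronic energy between the minima at the two ends of the path at B3LYP-D3(BJ)/def2-SVP in the gas phase that comes to -47.4 kcal/mol. Beside these stands a reaction energy in electronic energy between the separate, relaxed molecules of the two sides at ωB97M-V/def2-TZVP//B3LYP-D3(BJ)/def2-SVP in the gas phase that comes to -60.0 kcal/mol. The blind forecast of -42.0 kcal/mol for the reaction energy in electronic energy between the separate, relaxed molecules of the two sides at ωB97M-V/def2-TZVP//B3LYP-D3(BJ)/def2-SVP in the gas phase came out 18.0 kcal/mol too high.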